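`CC=[C:1]=[O:9].C[C:5](Cl)=[C:2]=O`

Bonds to make and break: C5-C1 forms, C2-O9 forms, C5-C2 drops to a single bond and C1-O9 drops to a single bond, all in the same step, and no atom leaves either molecule. The whole reaction with its labels is `CC=[C:1]=[O:9].C[C:5](Cl)=[C:2]=O>>C/C=[C:1]1/[O:9][C:2](=O)[C@:5]1(C)Cl`.

One molecule is methylketene, `CC=[C:1]=[O:9]`. Reading along its chain: a methyl group, a carbon carrying one hydrogen, then C1, then O9. C1 is the central ketene carbon, double-bonded on one side to that hydrogen-bearing carbon and on the other to O9.

The other molecule is chloromethylketene, `C[C:5](Cl)=[C:2]=O`. C5 is its end carbon and carries a methyl group and a chlorine atom. C2 is its central carbon, double-bonded to C5 and to an unlabelled oxygen. So the central carbon of methylketene ends up joined to the substituted end carbon of the other molecule, and the oxygen of methylketene ends up on the other molecule's central carbon.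

The product is `C/C=[C:1]1/[O:9][C:2](=O)[C@:5]1(C)Cl`, and it contains a four-membered ring. Going round that ring: C1, O9, C2, C5, and back to C1. O9 is now the ring oxygen, singly bonded to C1 and to C2. C2 keeps its unlabelled oxygen as a carbonyl group outside the ring. C5 now has four single bonds: to C1, to C2, to its methyl group and to its chlorine atom, and the drawing fixes one configuration there. C1 keeps its double bond to the hydrogen-bearing carbon, which lies outside the ring and still carries the methyl group from methylketene, giving an ethylidene group on the ring.

A card of this reaction's class is counted over 44 reactions that we have computed ourselves, each with a path that joins its two ends; each is, as drawn, a [2+2] cycloaddition of two ketenes to a 4-alkylidene beta-lactone (the diketene type); all of them pair ketene or a monosubstituted ketene with a disubstituted ketene, come from parent structures in which the group on the end carbon of one ketene and the second group, beside methyl, on the end carbon of the other are varied, and have 8 to 10 non-hydrogen atoms in all. Energies are electronic energies at ωB97M-V/def2-TZVP//B3LYP-D3(BJ)/def2-SVP in the gas phase; a barrier counts from the separated molecules. From 9.5 kcal/mol to 20.2 kcal/mol run the middle eight tenths of the card's barriers; the median of all is 15.7 kcal/mol. As an estimate for a member left out, the median of the others has a mean absolute error of 3.5 kcal/mol; for 43% of the members it lies within two kcal/mol. For this reaction the estimate, the median of the other members, is 15.5 kcal/mol. Its calculated barrier is 22.3 kcal/mol. This barrier lies over the upper end of the span in which eight of ten of the card's barriers lie. The estimate came out 6.8 kcal/mol too low, a miss larger than the card's mean error of 3.5 kcal/mol. At the saddle point, for C5-C1 the card's middle eight tenths run from 1.63 Å to 2.05 Å, the card's estimate is 1.91 Å, the calculated length 1.98 Å; for C2-O9 the card's middle eight tenths run from 2.18 Å to 2.51 Å, the card's estimate is 2.42 Å, the calculated length 2.18 Å. As judged by how far its bonds have changed, the saddle point is early.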